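What has to be made and broken in `CC[C@]1(C(=O)OC)C[C@@H:9]2[N:2]=[N:3][C@@:8]1(C)[N:6]=[N:5]2>>CC[C@]1(C(=O)OC)C[CH:9]=[N:2][N:3]=[C:8]1C.[N:5]#[N:6]`, and what barrier does that take?

As drawn, from left to right, this step is a retro-Diels-Alder loss of dinitrogen from the bicyclic adduct of an azine and an alkene.

Two bonds break, C8-N6 and N5-C9, and no bond forms between atoms that are unbonded in the reactant. These two bonds tie N5 and N6 to the rest of the molecule: N6 is attached to C8, N5 is attached to C9, and N6-N5 is drawn as a double bond between them. In the reactant, C8 and C9 are the bridgeheads of a bicycle with three two-atom bridges. One bridge is N5 and N6. A second is N2 and N3, with N3 on C8 and N2 on C9. The third bridge is carbon: a methylene group on C9 and, on C8, a quaternary carbon that carries an ethyl group and a methyl ester group. C8 itself bears a methyl group, and C9 bears one hydrogen.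

Once C8-N6 and N5-C9 are broken, N6-N5 rises to a triple bond and leaves as dinitrogen. The organic product is a six-membered ring in which N2-N3 drops to a single bond, C8-N3 rises to a double bond and C9-N2 rises to a double bond.

Gas phase, electronic energies, barriers from the reactant at its lowest located minimum; the geometries come from B3LYP-D3(BJ)/def2-SVP. Between B3LYP/def2-SVP and B3LYP-D3(BJ)/def2-SVP this step's barrier moves by -0.1 kcal/mol: from 9.9 kcal/mol to 9.8 kcal/mol. In its class, 376 steps computed alike, the same change comes to +0.3 kcal/mol in the median and to between +0.1 kcal/mol and +0.6 kcal/mol in eight of ten: this step lies under the lower end of that span. The class's median move is small, +0.3 kcal/mol, so it is the allowance that counts; the barrier at B3LYP-D3(BJ)/def2-SVP of a next step computed alike is estimated by its barrier at B3LYP/def2-SVP with the class's median added, give or take 0.3 kcal/mol: eight of ten or more of the counted steps lay inside. Left as it stands, this step's 9.9 kcal/mol at B3LYP/def2-SVP lies 0.1 kcal/mol from its barrier at B3LYP-D3(BJ)/def2-SVP; with the median added the sum reads 10.2 kcal/mol and misses by 0.4 kcal/mol: outside the allowance; for this one step adding the median widens the miss. This step is itself among the 376 steps counted.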